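`Fc1cccc(/[C:6]([CH3:8])=[CH:1]/[CH:9]=[O:5])c1`

A methyl group, C8, and a meta-fluorophenyl ring sit on C6 of the reactant, and the neighbouring C1 bears one hydrogen and a formyl group made up of C9 and O5, as the reaction shows: `Fc1cccc(/[C:6]([CH3:8])=[CH:1]/[CH:9]=[O:5])c1>>Fc1cccc([C:6](=[CH2:8])/[CH:1]=[CH:9]\[OH:5])c1`. The step drawn here, read from left to right, is a [1,5] sigmatropic shift of hydrogen from a methyl group, cis to the carbonyl group, to the oxygen of an enone or enal, giving a dienol. The reactant is an enal whose double bonds lie between C6 and C1 and between C9 and O5, and C8, C6, C1, C9 and O5 form an unbroken chain. H8, one of the three hydrogens on C8, passes to O5. The H8-O5 bond is new on the product side, and the H8-C8 bond is gone. C8-C6 rises to a double bond, and C1-C9 rises to a double bond. C6-C1 drops to a single bond, and C9-O5 drops to a single bond. The product is a dienol: C8 is a methylene end with two hydrogens, C1 and C9 each bear one hydrogen, and O5 is the oxygen of a hydroxyl group on C9. Across the C1-C9 double bond, C6 and O5 stand cis as drawn. The energies are electronic, in the gas phase; by reaction energy is meant the difference between the reactant and the product, each at its lowest located minimum; one set of geometries, optimised at B3LYP-D3(BJ)/def2-SVP, serves both levels. The reaction energy of this step is 5.6 kcal/mol at M06-2X/def2-TZVP, 7.4 kcal/mol at ωB97M-V/def2-TZVP; that is a shift of +1.8 kcal/mol. Among the 153 steps counted for this class, the same change of level shifts the reaction energy by +1.8 kcal/mol in the median, by +1.5 kcal/mol to +2.0 kcal/mol in eight of ten; among those counted, this step lies inside that span. As to a further step of the class, its reaction energy at M06-2X/def2-TZVP plus 1.8 kcal/mol stands for the one at ωB97M-V/def2-TZVP; the margin is 0.3 kcal/mol (how far the span above reaches from its median); that margin is on the change of level alone. Worked on this step, 5.6 kcal/mol plus 1.8 kcal/mol makes 7.4 kcal/mol: the value at ωB97M-V/def2-TZVP, to the tenth.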